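Let us read the two drawings before anything else. The hydrogen member is `C=[C:7]([CH:8]=[C:9](N)N)[CH3:1]>>C=[C:7]=[CH:8][C:9](N)(N)[CH3:1]` and the hydroxy member is `C=[C:7]([CH:8]=[C:9](N)N)[CH2:1]O>>C=[C:7]=[CH:8][C:9](N)(N)[CH2:1]O`. In both reactants C7 carries a terminal methylene group, the carbon C1 and the carbon C8, and C8 is double-bonded to C9, which bears two amino groups. Between reactant and product C1-C7 breaks and C1-C9 forms, and the product has an allene unit next to a carbon that holds four substituents. The reacting atoms C1, C7, C8 and C9 make up a ring of four atoms at the transition state. The one change sits on C1 itself, the atom that gives up one bond and takes on another: a hydrogen of the methyl group in one member, a hydroxy group in its place in the other.

What would one expect from that alone? The forecaster pictured the migrating carbon as somewhat cation-like above a terminus made rich in electrons by its amino groups, but was mistaken about the terminus, since those groups enrich C8 rather than their own carbon, C9. It reasoned that the hydroxy group would pull electron density from C1 and would count slightly against the hydroxy member, though this is probably mistaken for a cation-like carbon, which an attached hydroxy group normally stabilises by lone-pair donation. The forecaster argued that the hydroxy hydrogen could point at an amino nitrogen on C9, and that this contact would be better aligned at the transition state than in the reactant. Weighing the two, the forecaster expected the hydroxy member to have the lower barrier.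

Before we write an energy on the board, the convention: what follows is electronic energy at B3LYP-D3/TZVP in the gas phase wherever nothing else is named, with each barrier counted from the reactant as the data set optimised it on its own. The energies are the RGD1 data set's own, at B3LYP-D3/TZVP; the set assigned each saddle point to its reaction with a trained classifier and reports no path followed from any of them at a DFT level; bond orders and charges are ours, at B3LYP-D3(BJ)/def2-SVP on the data set's geometries. On the direction of the effect, the blind forecast that the hydroxy member would have the lower barrier holds: the barrier in electronic energy at B3LYP-D3/TZVP in the gas phase (above the reactant as the data set optimised it on its own) for the hydroxy member, 88.6 kcal/mol, is lower than that for the hydrogen member, 93.2 kcal/mol. As for its size, the blind forecast of 2.0 kcal/mol for the gap by which the hydroxy member would lie below the other, both barriers taken in electronic energy at B3LYP-D3/TZVP in the gas phase (above the reactant as the data set optimised it on its own), came out 2.6 kcal/mol too small. Stated once from member to member, the barrier in electronic energy at B3LYP-D3/TZVP in the gas phase (above the reactant as the data set optimised it on its own) of the hydroxy member lies 4.6 kcal/mol below that of the hydrogen member.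

Now we set the two saddle points side by side, bond by bond. The changed group is on C1, and C1 is bonded to C7 in the reactant. For that bond the optimised structures say that C1-C7 at the transition state of the hydroxy member, 2.26 Å, is longer than that bond at the transition state of the hydrogen member, 2.18 Å. The other partner of C1 is C9, and there C1-C9 at the transition state of the hydroxy member, 2.48 Å, is longer than that bond at the transition state of the hydrogen member, 2.37 Å.

How far has each bond changed in each picture? A word on terms: by bond order is meant the Wiberg bond order in the IAO basis, at B3LYP-D3(BJ)/def2-SVP on the data set's geometries. Within each member, at the transition state of the hydrogen member, C1-C9 is less advanced than C1-C7, and at the transition state of the hydroxy member, C1-C7 is further along than C1-C9. Between the members, the two members are about the same in the share of its change in bond order that C1-C9 has made and the share of its change in bond order that C1-C7 has made, all at the transition state. On the position of the saddle point, the transition state is central in both members. We also look at the product side, where the reaction energy in electronic energy at B3LYP-D3/TZVP in the gas phase (between the molecules of the two sides, each as the data set optimised it on its own) for the hydrogen member, 22.1 kcal/mol, and that for the hydroxy member, 22.3 kcal/mol, are about the same.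

Which distance at the transition state goes with the barrier in this pair? In this pair the lower barrier in electronic energy at B3LYP-D3/TZVP in the gas phase goes with the longer C1-C7 distance at the transition state.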